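`CC[C:9](=O)[O:8]/[C:4](C)=[N:6]/c1ccco1>>CC[C:9](=O)[N:6](c1ccco1)[C:4](C)=[O:8]`

`CC[C:9](=O)[O:8]/[C:4](C)=[N:6]/C(F)(F)F>>CC[C:9](=O)[N:6](C(F)(F)F)[C:4](C)=[O:8]`

The two reactions drawn here belong to one class: read from left to right, each is a Mumm rearrangement.

The single change between the two structures is the group on N6: a 2-furyl group in the 2-furyl member, a trifluoromethyl group in the trifluoromethyl member. The 2-furyl group is a five-membered ring with one oxygen atom, bound through the ring carbon beside that oxygen. The trifluoromethyl group is one carbon bearing three fluorine atoms. The rest of each reactant is the same. A propanoyl group, with C9 as its carbonyl carbon, is attached through O8 to C4, and C4 also bears a methyl group and is doubly bonded to N6. In both members the propanoyl group passes from oxygen to nitrogen: the N6-C9 bond forms and the O8-C9 bond breaks. In the same step C4-O8 rises to a double bond and C4-N6 drops to a single bond. The changed group therefore sits directly on an atom that gains a bond, and none of its own bonds forms or breaks. Each product is an imide, in which N6 carries the propanoyl group, an acetyl group built from C4, O8 and the methyl group, and the 2-furyl or trifluoromethyl group.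

The kind of energy and the level stay the same throughout: electronic energy, at B3LYP-D3(BJ)/def2-SVP; the zero of both barriers is the reactant at its lowest located minimum; the geometries come from the gas phase for both media; two barriers that lie 1.0 kcal/mol or less apart count as too close to call.

In the gas phase the calculation gives 18.5 kcal/mol for the 2-furyl member and 16.4 kcal/mol for the trifluoromethyl member; between the two lies a gap of 2.1 kcal/mol, the trifluoromethyl member being the lower.

The barriers in a conductor-like polarizable continuum model of toluene are 18.5 kcal/mol for the 2-furyl member and 16.5 kcal/mol for the trifluoromethyl member; the gap is 2.0 kcal/mol, and the lower barrier is the trifluoromethyl member's.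

The change from the gas phase to the conductor-like model of toluene moves the 2-furyl member's barrier by 0.0 kcal/mol and the trifluoromethyl member's by +0.1 kcal/mol; taken as the trifluoromethyl member's barrier less the 2-furyl member's, the gap is -2.1 kcal/mol in the gas phase and -2.0 kcal/mol in the conductor-like model of toluene, a move of 0.1 kcal/mol.

For the 141 pairs counted in this class, which 117 reactions make up, barriers move by 0.3 kcal/mol in the median, gaps by 0.3 kcal/mol, each taken without its sign; in eight of ten pairs the gap moves by 0.5 kcal/mol at most; among the 74 pairs with a called gap in the gas phase the order is the same in the conductor-like model of toluene for 65, the other way round for none and too close to call for 9; this pair is among those counted.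

Where a further pair of the class comes in, the gap in the conductor-like model of toluene is usually found within 0.5 kcal/mol of the gap in the gas phase; a barrier's own median move, 0.3 kcal/mol, does not exceed a gap's 0.3 kcal/mol; none of these numbers says how accurate the continuum model is.

With 0.1 kcal/mol, the move of this pair's gap lies within the allowance of 0.5 kcal/mol; and the order stands: the lower barrier is the trifluoromethyl member's in the gas phase and in the conductor-like model of toluene.

How often such an estimate holds was counted on some computed cases of the class; for further cases it may hold less often.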